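`CCC[CH2:3][OH:5].C/[N:8]=[CH:9]/CC(F)(F)F`

Two bonds have to be made, H3-C9 and H5-N8, and two broken, H3-C3 and O5-H5, in the reaction `CCC[CH2:3][OH:5].C/[N:8]=[CH:9]/CC(F)(F)F>>CCC[CH:3]=[O:5].C[NH:8][CH2:9]CC(F)(F)F`. As drawn, from left to right, this step is an uncatalysed transfer of two hydrogens from an alcohol to an imine. On the left, the alcohol `CCC[CH2:3][OH:5]` is an open chain of four carbons that ends at C3. That carbon bears O5, H3, a further hydrogen and a propyl group, and O5 bears H5. Beside it stands the imine `C/[N:8]=[CH:9]/CC(F)(F)F`, whose N8 is doubly bonded to C9. N8 also bears a methyl group. C9 bears one hydrogen and a methylene group, and that methylene carries a trifluoromethyl group. H3 passes from C3 to C9, and H5 passes from O5 to N8. On the right, C3-O5 rises to a double bond in the aldehyde `CCC[CH:3]=[O:5]`, where C3 bears one hydrogen and the propyl group. C9-N8 drops to a single bond in the amine `C[NH:8][CH2:9]CC(F)(F)F`. There N8 bears the former H5, the methyl group and C9, while C9 bears the former H3, a further hydrogen and the methylene group. All four molecules are drawn without formal charges and without rings. The comparison is of electronic energies in the gas phase; by reaction energy is meant the difference between the separate, relaxed molecules of the two sides; one set of geometries, optimised at B3LYP-D3(BJ)/def2-SVP, serves both levels. This step's reaction energy is -8.5 kcal/mol at B3LYP-D3(BJ)/def2-SVP and -6.6 kcal/mol at ωB97M-V/def2-TZVP; the shift is +1.9 kcal/mol. Within the class, over 188 counted steps, the shift has its median at +1.7 kcal/mol; +0.2 kcal/mol to +2.8 kcal/mol holds eight of ten; this step is not among those counted; it lies inside that span. With a further step of this class in hand, add 1.7 kcal/mol to the value at B3LYP-D3(BJ)/def2-SVP, and the result estimates that step's reaction energy at ωB97M-V/def2-TZVP, usually to within 1.5 kcal/mol, as far as that span reaches from the median; such a margin covers the move from one level to the other and says nothing of the error left at the second; the margin, 1.5 kcal/mol, is more than half of the median's 1.7 kcal/mol: the rule tells which way the reaction energy shifts rather than by how much. For this step the rule yields -8.5 kcal/mol plus 1.7 kcal/mol, that is -6.8 kcal/mol; the value computed at ωB97M-V/def2-TZVP is -6.6 kcal/mol, 0.2 kcal/mol away, inside the margin; if the 1.7 kcal/mol is left out, the gap comes to 1.9 kcal/mol.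

How often such an estimate holds was counted on some computed cases of the class; for further cases it may hold less often.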